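`C[c:3]1[n:1][n:5][n:6](-c2ccccc2C(F)F)[n:7]1`

A methyl group sits on C3 of the five-membered ring. N6 carries an aryl ring, with a difluoromethyl group on the carbon next to the point of attachment, and N1, N5 and N7 carry no substituent. The step as drawn is `C[c:3]1[n:1][n:5][n:6](-c2ccccc2C(F)F)[n:7]1>>C[C:3]#[N+:7][N-:6]c1ccccc1C(F)F.[N:1]#[N:5]`. C3-N1 and N6-N5 break, and the pair N1 and N5 departs as dinitrogen.

The step drawn here, read from left to right, is a loss of dinitrogen from a 2-substituted tetrazole to a nitrile imine.

What has to be known first is the height of the climb to the saddle point. The forecaster reasoned that the strong ring bonds would give way before the triple bond of dinitrogen was essentially formed. It reasoned that this would put the saddle point high. Dinitrogen should be an excellent leaving fragment, yet the nitrile imine should remain a high-energy dipole. The forecaster concluded that the step should stay endothermic in pure electronic energy.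

A number means little until its convention is fixed: energies are given in electronic energy at ωB97M-V/def2-TZVP//B3LYP-D3(BJ)/def2-SVP in the gas phase and a barrier is counted from the reactant at its lowest located minimum, unless something else is named. Which barrier, then? The calculation gives a 46.7 kcal/mol barrier in electronic energy above the reactant at its lowest located minimum at ωB97M-V/def2-TZVP//B3LYP-D3(BJ)/def2-SVP in the gas phase. The blind forecast of 42.0 kcal/mol for the barrier in electronic energy above the reactant at its lowest located minimum at ωB97M-V/def2-TZVP//B3LYP-D3(BJ)/def2-SVP in the gas phase turned out 4.7 kcal/mol too low.

Is bare electronic energy the number to trust? The first correction brings a 43.0 kcal/mol barrier in electronic energy with zero-point energy above the reactant at its lowest located minimum at ωB97M-V/def2-TZVP//B3LYP-D3(BJ)/def2-SVP in the gas phase. Enthalpy answers with a 43.6 kcal/mol barrier in enthalpy above the reactant at its lowest located minimum at ωB97M-V/def2-TZVP//B3LYP-D3(BJ)/def2-SVP in the gas phase.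

The free energy of activation is the difference in free energy between the saddle point and the reactant, the quantity on which a rate constant depends. That quantity comes out as a 42.0 kcal/mol barrier in free energy (harmonic, 1 atm) above the reactant at its lowest located minimum at ωB97M-V/def2-TZVP//B3LYP-D3(BJ)/def2-SVP in the gas phase. Going from electronic energy to free energy (harmonic, 1 atm) at B3LYP-D3(BJ)/def2-SVP in the gas phase lowers the barrier, counted from the reactant at its lowest located minimum, by 4.7 kcal/mol.

Does the treatment of the low modes change that? The calculation reports a 42.3 kcal/mol barrier in free energy (low modes after Grimme, 1 atm) above the reactant at its lowest located minimum at ωB97M-V/def2-TZVP//B3LYP-D3(BJ)/def2-SVP in the gas phase. And the standard state? The answer comes as a 42.0 kcal/mol barrier in free energy (harmonic, 1 M) above the reactant at its lowest located minimum at ωB97M-V/def2-TZVP//B3LYP-D3(BJ)/def2-SVP in the gas phase and a 42.3 kcal/mol barrier in free energy (low modes after Grimme, 1 M) above the reactant at its lowest located minimum at ωB97M-V/def2-TZVP//B3LYP-D3(BJ)/def2-SVP in the gas phase.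

One question remains: counted from where? The lowest minimum of the reactant is one zero, and the minimum at the reactant end of the path is another. That second zero yields a 43.4 kcal/mol barrier in electronic energy above the minimum at the reactant end of the path at ωB97M-V/def2-TZVP//B3LYP-D3(BJ)/def2-SVP in the gas phase.

And where does the step lead? The path ends with a reaction energy of 15.2 kcal/mol in electronic energy between the minima at the two ends of the path at ωB97M-V/def2-TZVP//B3LYP-D3(BJ)/def2-SVP in the gas phase. The same path carries a reaction energy of 12.1 kcal/mol in electronic energy between the minima at the two ends of the path at B3LYP-D3(BJ)/def2-SVP in the gas phase. The separate molecules show a reaction energy of 18.9 kcal/mol in electronic energy between the separate, relaxed molecules of the two sides at ωB97M-V/def2-TZVP//B3LYP-D3(BJ)/def2-SVP in the gas phase. The blind forecast of 22.0 kcal/mol for the reaction energy in electronic energy between the separate, relaxed molecules of the two sides at ωB97M-V/def2-TZVP//B3LYP-D3(BJ)/def2-SVP in the gas phase turned out 3.1 kcal/mol too high.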